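`c1cc[c:6](cc1)[C:7](OC1(C(=O)O)CCCCC1)C.C([CH:2]=[CH2:3])(=O)OC`

The question is how high the barrier of the step below lies and how long C7-C3 is at the saddle point. The forecaster could see the structures and the bonds that change; it could see no number of the calculation. The step as drawn is `c1cc[c:6](cc1)[C:7](OC1(C(=O)O)CCCCC1)C.C([CH:2]=[CH2:3])(=O)OC>>COC(=O)[CH:2][CH2:3][C@@:7](C)([c:6]1ccccc1)OC1(CCCCC1)C(O)=O`. The drawing shows an addition of a carbon radical to an alkene that carries an acceptor group. In the substrate, C7 carries a methyl group, an ether oxygen and the phenyl ring through C6. In the methyl acrylate, C3 is the terminal carbon and C2 bears the ester group. One bond forms, C7-C3, and C3-C2 becomes single.

The forecaster reasoned that the radical at C7 would be strongly stabilized by the phenyl ring and the ether oxygen. It thought that the oxygen and the methyl group would make this radical electron-rich and well matched to the alkene. Polar charge transfer into the acrylate should lower the barrier somewhat. The forecaster argued that the addition would sacrifice the benzylic delocalization for an ester-conjugated radical, so the step should have a real barrier. C7 would also have to pyramidalize at a cost, though attack at the terminal carbon should limit that cost. The forecaster assumed that tightening the soft motions between the associated partners would add to the electronic barrier. For the forming bond it reasoned that the stabilized radical would push the transition state later, while repulsion between the partners would keep them apart.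

Now the calculation: barriers count from the complex of the two partners, in gas-phase free energy (298 K and 1 atm, low modes treated after Grimme). Behind coordinates and energies stands a neural network potential named OrbMol v2.

The geometries come first, one structure beside the other. The reactants have C3-C2 of length 1.33 Å in the path's first minimum and C7-C6 measuring 1.42 Å at the start of the path. The transition state has C3-C2 measuring 1.37 Å at the transition state, C7-C6 measuring 1.46 Å at the saddle and C7-C3 measuring 2.14 Å in the transition state. The forecast of 2.27 Å for C7-C3 was 0.13 Å too long. The product has C3-C2 measuring 1.48 Å in the path's last minimum, C7-C6 measuring 1.53 Å at the product end and C7-C3 measuring 1.56 Å in the path's last minimum.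

The energies remain. This step has a reaction energy of -4.8 kcal/mol from the first minimum to the last. Next comes a barrier of 13.3 kcal/mol. The blind forecast of 12.5 kcal/mol for the barrier came out 0.8 kcal/mol too low. A single arrangement and conformer of the partners was followed, and a lower one is not ruled out. The potential stands in for ωB97M-V with def2-TZVPD.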